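`[CH:9]#[N+:4][S-:7].Cc1ccc(C[C:2]#[CH:3])cc1`

We have two bonds to make on this board, C9-C3 and S7-C2, and the drawing asks us to break none outright: `[CH:9]#[N+:4][S-:7].Cc1ccc(C[C:2]#[CH:3])cc1>>Cc1ccc(C[c:2]2[s:7][n:4][cH:9][cH:3]2)cc1`. Let us read the left side slowly. One partner is `[CH:9]#[N+:4][S-:7]`, a chain of three heavy atoms. C9 carries the one hydrogen of that chain and stands in a triple bond to N4. N4 bears the positive formal charge, and S7, at the other end of the chain, bears the negative one. The other partner is `Cc1ccc(C[C:2]#[CH:3])cc1`, with a triple bond between C2 and C3. C3 is the terminal carbon and bears a hydrogen. C2 carries a methylene group, and that methylene joins it to a benzene ring with a methyl group para to it.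

On the right stands `Cc1ccc(C[c:2]2[cH:3][cH:9][n:4][s:7]2)cc1`, with a new ring of five members. Going round that ring we meet C2, S7, N4, C9 and C3, and then C2 again. S7 and C9 are the two ends of the chain, and C2 and C3 the two ends of the triple bond, so each end of the one is joined to an end of the other. C9-N4 and C3-C2, each drawn triple on the left, stand in that ring on the right. The methylene group stays on C2, and C3 and C9 each keep their hydrogen. As drawn, from left to right, this step is a 1,3-dipolar cycloaddition of a nitrile sulfide to an alkyne.

Before we ask anything of the calculation, we fix our terms: here the level is B3LYP-D3(BJ)/def2-SVP in the gas phase, energies are told in electronic energy and a barrier is measured from the complex of the two partners, save where something else is named. By bond order is meant the Wiberg bond order in the IAO basis, by charge the IAO charge. The path has a single stage.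

Where does the transition state lie? The transition state comes at 17% of the stretch of the path in which the bonds change. Our eyes go to C9 and C3, and to S7 and C2: 17% of the way along the stretch of the path in which the bonds change, the electronic energy at B3LYP-D3(BJ)/def2-SVP in the gas phase lies 11.9 kcal/mol above the complex of the two partners; C9-C3 measures 2.25 Å (bond order 0.25), S7-C2 measures 2.96 Å (0.17).

How high is the climb to that saddle point? The calculation gives a barrier that comes to 11.9 kcal/mol in electronic energy above the complex of the two partners at B3LYP-D3(BJ)/def2-SVP in the gas phase. Beside it stands a barrier that comes to 15.2 kcal/mol in electronic energy above the complex of the two partners at ωB97M-V/def2-TZVP//B3LYP-D3(BJ)/def2-SVP in the gas phase.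

How far have C9-C3 and S7-C2 come between them at the transition state? At the transition state the two forming bonds stand, on average, at 17% of their change in bond order; under 40% counts as early and over 60% as late, so it is early; the per cent of the stretch measures something else, the place on the way.

We go on along the path and return to C9-C3 and S7-C2: 49% of the way along the stretch of the path in which the bonds change, the electronic energy at B3LYP-D3(BJ)/def2-SVP in the gas phase lies 13.2 kcal/mol below the complex of the two partners; C9-C3 measures 1.63 Å (bond order 0.91), S7-C2 measures 2.70 Å (0.62). From the point at 49% of that stretch the energy has 66.6 kcal/mol yet to fall to the minimum at the product end of the path. For the step as a whole we count a reaction energy that comes to -79.8 kcal/mol in electronic energy between the minima at the two ends of the path at B3LYP-D3(BJ)/def2-SVP in the gas phase.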